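Let us begin with what sits where on the board, in `C[C@@H:9]1[CH2:7][C:6](=O)[O:5]1`. C9 carries a methyl group and a hydrogen, and it is bonded to the ring oxygen O5 and to C7. C7 is a methylene carbon with two hydrogens. C6 is the carbonyl carbon, and it is bonded to C7 and O5. The drawn ring is four-membered, a lactone. We now mark the changes on this drawing. Two bonds break: C7-C6 breaks and C9-O5 breaks. C7-C9 rises to a double bond, and O5-C6 rises to a double bond. What remains at the far end is `C=CC` with `O=C=O`.

What would one expect from these structures alone? The forecaster reasoned that the two breaking bonds would differ. It reasoned that O5 would become part of a carboxylate-like fragment as C9-O5 stretched. The methyl group on C9 should stabilise the positive character developing at that carbon. C7-C6 would have no such help, since its cleavage would place charge on an unsubstituted methylene. The forecaster concluded that C9-O5 would change before C7-C6. It expected one continuous stage with no hidden intermediate. The forecaster argued that breaking two sigma bonds with the pi bonds only partly formed would be costly. It thought that the orbital topology of a four-centre fragmentation would add to that cost. The forecaster reasoned that the formation of carbon dioxide would release much energy and that the transition state should not lie late. The forecaster judged that one bond far advanced and the other not would make the transition state central.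

Now we walk the path from the reactant end to the product end, and we fix our conventions for the walk. Barriers are counted from the minimum at the reactant end of the path; unless something else is named they are given in electronic energy, in the gas phase, at B3LYP-D3(BJ)/def2-SVP. For the bonds we use one scheme throughout: the charges are IAO charges and the bond orders are of Wiberg's kind, in the IAO basis.

We stop near the start of the stretch and look at the two ring bonds that have to go. 4% into the stretch of the path in which the bonds change, the electronic energy at B3LYP-D3(BJ)/def2-SVP in the gas phase stands at 9.5 kcal/mol above the minimum at the reactant end of the path; C7-C6 is 1.53 Å long (bond order 0.93), C9-O5 is 1.70 Å long (0.79).

Where along this stretch does the saddle point sit? The transition state lies at 54% of the stretch of the path in which the bonds change. The blind forecast that the transition state would be central holds: judged by how far the bond changes have come, the transition state is central.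

Then we ask how high that saddle point stands. The summit of our path comes with a 37.1 kcal/mol barrier in electronic energy above the minimum at the reactant end of the path at B3LYP-D3(BJ)/def2-SVP in the gas phase. Beside it we write a 41.3 kcal/mol barrier in electronic energy above the minimum at the reactant end of the path at ωB97M-V/def2-TZVP//B3LYP-D3(BJ)/def2-SVP in the gas phase. The blind forecast of 42.0 kcal/mol for the barrier in electronic energy above the minimum at the reactant end of the path at B3LYP-D3(BJ)/def2-SVP in the gas phase was 4.9 kcal/mol too high.

Next we turn to how each breaking bond progresses along the stretch. C9-O5 reaches half of its change at 40% of the stretch of the path in which the bonds change, and C7-C6 reaches half of its change at 58% of that stretch. At the saddle point itself, C9-O5 is further along than C7-C6 at the transition state. Turning to the sequence of the two bonds, the blind forecast that C9-O5 would change before C7-C6 along the path has the numbers leaning in its favour: they put C9-O5 ahead, though not by enough on every measure for a firm call.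

We move on to the far end of the stretch and look at the same two bonds once more, with the two products in view. 98% into the stretch of the path in which the bonds change, the electronic energy at B3LYP-D3(BJ)/def2-SVP in the gas phase stands at 10.6 kcal/mol above the minimum at the reactant end of the path; C7-C6 is 2.25 Å long (bond order 0.09), C9-O5 is 2.39 Å long (0.02).

One question is left on the board, the shape of the whole path. The blind forecast that the path would run in one stage holds: along the path the bonds change in one stage.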